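Student: In `C=[C:6]=[C:4](C=O)[CH2:3][C:7](C)=O>>C=[C:6]([C:7](C)=O)[C:4](C=O)=[CH2:3]`, which bonds change, and how is the barrier of this step corrected between two kinds of energy?

Tutor: C7-C6 has to form and C7-C3 has to break. In this step, as in every member of its class, a carbon-carbon bond forms, a carbon-carbon bond breaks, a carbon-carbon single bond becomes a double bond and a carbon-carbon double bond becomes a single bond; the members are steps that start from one molecule, all from two public data sets and recomputed here. Of a structure only the changing bonds, and which of them have an atom in common, decide on membership; 10 non-hydrogen atoms is the largest member's size.

Start with the reactant, an allene: a terminal methylene carbon, unlabelled, is double-bonded to C6, and C6 is double-bonded to C4. C4 bears a formyl group and is singly bonded to C3, a methylene carbon with two hydrogens. C3 is joined to C7, the carbonyl carbon of an acetyl group, and C7 bears a methyl group and the ketone oxygen. C3 and C6 are both neighbours of C4, and the acetyl group changes its seat from C3 to C6. At the saddle point the reacting atoms C7, C3, C4 and C6 form a ring of four atoms. C4-C3 rises to a double bond and C6-C4 drops to a single bond. The product is a diene in which C6 now bears the acetyl group and C4 now carries its double bond to C3, a terminal methylene end.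

Measured from the minimum at the reactant end of the path, the two barriers share one level, B3LYP-D3(BJ)/def2-SVP in the gas phase, which also gave geometries and harmonic frequencies; in this class one molecule passes through the saddle point. The zero-point energy is the vibrational energy left at absolute zero; the saddle point's share less the starting point's is added to the electronic barrier. -1.6 kcal/mol: that is the correction of this step, whose barrier is 65.7 kcal/mol in electronic energy and 64.1 kcal/mol with zero-point energy. The class is counted over 812 steps: their median correction is -2.6 kcal/mol, and four in five of them fall between -3.5 kcal/mol and -1.4 kcal/mol; the step told here lies inside that range. A margin of 1.2 kcal/mol around the electronic barrier less 2.6 kcal/mol took in at least four in five of these steps: keep it for a further step. What the median correction gives here, 63.1 kcal/mol, misses the computed 64.1 kcal/mol by 1.0 kcal/mol: inside the margin.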